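Look at the drawing before anything else. You have a five-membered ring with two double bonds, `F[C:5]1=[CH:8][CH:7]=[CH:6][C@H:3]1[SiH3:1]`. C3 is its one saturated carbon, and it carries the silyl group and a hydrogen. What stands next to C3? On one side sits C6, a ring carbon with a hydrogen. On the other side sits C5, and C5 bears the fluorine. So the silyl group has two neighbouring carbons to move to, and they are not alike.

Path 1 takes it to C6: `F[C:5]1=[CH:8][CH:7]=[CH:6][C@H:3]1[SiH3:1]>>F[C:5]1=[CH:3][C@H:6]([SiH3:1])[CH:7]=[CH:8]1`. Here Si1-C6 forms and Si1-C3 breaks. Around the ring, C3-C5 rises to a double bond, C7-C8 rises to a double bond, C6-C7 drops to a single bond and C8-C5 drops to a single bond. The fluorine stays on a double-bonded carbon. Path 2 takes it to C5: `F[C:5]1=[CH:8][CH:7]=[CH:6][C@H:3]1[SiH3:1]>>F[C@:5]1([SiH3:1])[CH:8]=[CH:7][CH:6]=[CH:3]1`. Here Si1-C5 forms and Si1-C3 breaks. Around the ring, C3-C6 rises to a double bond, C8-C7 rises to a double bond, C5-C8 drops to a single bond and C7-C6 drops to a single bond. C5 then holds both fluorine and silicon.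

What would you expect from the structures alone? The forecaster pictured a transition state with silicon over the edge between C3 and the carbon it moves to. It reasoned that the ring would take on negative charge. The forecaster thought that fluorine would stabilise that charge by pulling electron density inductively. It judged that this pull would be strongest on path 2 with C5 as a bridged atom and weak on path 1. It also argued that silicon and fluorine would attract one another over C5. The forecaster expected that path 2 would have the lower barrier, and it guessed a size for the gap.

Barriers are counted from the reactant at its lowest located minimum; unless something else is named they are given in electronic energy, in the gas phase, at ωB97M-V/def2-TZVP//B3LYP-D3(BJ)/def2-SVP. The blind forecast that path 2 would have the lower barrier does not hold: the barrier in electronic energy above the reactant at its lowest located minimum at ωB97M-V/def2-TZVP//B3LYP-D3(BJ)/def2-SVP in the gas phase on path 1, 13.6 kcal/mol, is lower than that on path 2, 18.2 kcal/mol. On the margin between the two paths, the blind forecast of 2.0 kcal/mol for the gap by which path 2 would lie below the other, both barriers taken in electronic energy above the reactant at its lowest located minimum at ωB97M-V/def2-TZVP//B3LYP-D3(BJ)/def2-SVP in the gas phase, came out 6.6 kcal/mol too large.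

Now go to the transition states themselves. By bond order is meant the Wiberg bond order in the IAO basis, by charge the IAO charge, at B3LYP-D3(BJ)/def2-SVP. Take path 1 and stop at its saddle point, with silicon between C3 and C6. Si1-C6 at the transition state of path 1, 2.15 Å, and Si1-C3, 2.14 Å, are about the same. Now do the same on path 2, with silicon between C3 and C5. Si1-C3 at the transition state of path 2, 2.22 Å, is longer than Si1-C5, 2.14 Å. Where does each saddle point stand between its two ends? The transition state is central in both paths.

And the two ends themselves? The calculation compares the relaxed molecules on each side: the reaction energy in electronic energy between the separate, relaxed molecules of the two sides at ωB97M-V/def2-TZVP//B3LYP-D3(BJ)/def2-SVP in the gas phase on path 1, -1.1 kcal/mol, is lower than that on path 2, 8.4 kcal/mol.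

Put the two barriers side by side, and the calculation finds that the barrier in electronic energy above the reactant at its lowest located minimum at ωB97M-V/def2-TZVP//B3LYP-D3(BJ)/def2-SVP in the gas phase of path 1 lies 4.6 kcal/mol below that of path 2. Path 1 is favoured over path 2, of the paths computed. The method that supplied the geometries has its own pair of barriers: the barrier in electronic energy above the reactant at its lowest located minimum at B3LYP-D3(BJ)/def2-SVP in the gas phase on path 1, 15.1 kcal/mol, is lower than that on path 2, 19.8 kcal/mol.

Where do the two saddle points differ? Begin with the charges. For the silicon atom, the charge on Si1 at the transition state of path 2, 0.68 e, and that at the transition state of path 1, 0.69 e, are about the same. For the carbon that silicon leaves, the charge on C3 at the transition state of path 2, -0.25 e, is more positive than that at the transition state of path 1, -0.30 e. The carbon that receives silicon is a different atom on each path: path 1 shows C6 with a charge of -0.25 e at the transition state of path 1, and path 2 shows C5 with a charge of 0.18 e at the transition state of path 2.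

Last comes the bond that both paths lose. Si1-C3 at the transition state of path 1, 2.14 Å, is shorter than that bond at the transition state of path 2, 2.22 Å. Does the barrier here go along with the Si1-C3 distance at the transition state?

In this pair the lower barrier in electronic energy above the reactant at its lowest located minimum at ωB97M-V/def2-TZVP//B3LYP-D3(BJ)/def2-SVP in the gas phase goes with the shorter Si1-C3 distance at the transition state.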